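`C/[N:8]=[CH:5]/[O:2][CH:9]=O>>C[N:8]([CH:5]=[O:2])[CH:9]=O`

`C/[N:8]=[CH:5]/[O:2][C:9](=O)c1ccoc1>>C[N:8]([CH:5]=[O:2])[C:9](=O)c1ccoc1`

The pair shown is made of two reactions of a single class: from left to right as drawn, a Mumm rearrangement each time.

The single change between the two reactions stands on C9: the hydrogen member carries a hydrogen atom there, the 3-furyl member a 3-furyl group, a five-membered ring of four carbons and one oxygen, joined to C9 through a ring carbon. On the left-hand side of each reaction stands one molecule. In it N8 bears a methyl group and is doubly bonded to C5, C5 is singly bonded to O2, and O2 is singly bonded to C9, a carbonyl carbon. On the right-hand side stands one molecule as well, an isomer of the left-hand one, in which N8 is bonded to both C5 and C9, and each of these two carbons is a carbonyl carbon. The new bond is N8-C9, and O2-C9 is lost. C5-O2 rises to a double bond, and C5-N8 drops to a single bond. The changed group sits directly on C9, an atom whose bonds change, on both sides of each reaction. It stands two bonds from O2 on the left-hand side and two bonds from N8 on the right-hand side.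

In the solvent model no structure is relaxed again: reactants and products stand as optimised in the gas phase; which member has the lower, that is the more negative, reaction energy is said only for differences above 1.0 kcal/mol; both reaction energies are defined alike: the difference between the reactant and the product, each at its lowest located minimum, with the left-hand side subtracted; neither the kind of energy nor the level changes: each number is an electronic reaction energy at B3LYP-D3(BJ)/def2-SVP.

In the gas phase, -23.0 kcal/mol is computed as the reaction energy of the hydrogen member, -19.8 kcal/mol as that of the 3-furyl member; the hydrogen member's reaction energy is the lower of the two, by 3.2 kcal/mol.

In a conductor-like polarizable continuum model of toluene the hydrogen member shows a reaction energy of -24.0 kcal/mol, the 3-furyl member one of -20.3 kcal/mol, so that the hydrogen member lies 3.7 kcal/mol lower.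

The 3-furyl member's reaction energy less the hydrogen member's equals the energy of an exchange on paper, in which the 3-furyl member's reaction runs forwards and the hydrogen member's backwards.

The step from the gas phase to the conductor-like model of toluene changes the reaction energy of the hydrogen member by -1.0 kcal/mol and that of the 3-furyl member by -0.5 kcal/mol; that takes the difference from +3.2 kcal/mol to +3.7 kcal/mol: a change of 0.5 kcal/mol.

For this class the count runs over 136 pairs, which draw on 109 reactions: the median shift of a reaction energy is 0.5 kcal/mol in size, the median change of a difference 0.3 kcal/mol; eight in ten differences change by 0.6 kcal/mol or less; a lower member is named in the gas phase in 96 pairs; in the conductor-like model of toluene that member stays lower in 93, gives way in none, and the call is too close in 3; this pair was itself counted.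

If the pair is a new one of this class, the difference in the gas phase is kept as the estimate in the conductor-like model of toluene, with 0.6 kcal/mol either way covering eight cases out of ten; of the 96 ranked pairs the ranking survives in 93; for a single reaction energy the median shift is 0.5 kcal/mol, above the difference's 0.3 kcal/mol yet under two times that; the 0.6 kcal/mol reflects how the differences scatter, not how accurate the continuum model is.

The rule, applied to this pair, misses by 0.5 kcal/mol, within the 0.6 kcal/mol allowed; the ranking is the same both times: the hydrogen member lies lower in the gas phase and in the conductor-like model of toluene.

How often such an estimate holds was counted on some computed cases of the class; for further cases it may hold less often.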